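Bonds to track in `CC[O:8][C@@:1]1(CC2CCC2)[N:7]=[N:5]1>>CC[O:8][C:1]CC1CCC1.[N:7]#[N:5]`: C1-N7 and C1-N5 both break. As drawn, from left to right, this step is a loss of dinitrogen from a diazirine to a carbene. The reactant is a three-membered ring of C1, N7 and N5, with N7 and N5 drawn doubly bonded to each other. C1 is the one carbon of that ring, and it carries two substituents outside it: an ethoxy group, attached through O8, and a cyclobutylmethyl group, in which a methylene carbon links C1 to a four-membered carbocycle. Of the four partners of C1, N7 and N5 are equivalent, so C1 is not a stereocentre; the drawing gives it a stereo mark only because the labels tell the nitrogens apart. No bond is new between atoms that were apart. Two separate molecules stand on the product side. One is the carbene, in which C1 bears no hydrogen and is bonded to two partners, O8 and the methylene carbon; the stereo mark drawn at C1 on the reactant side has no counterpart here. The other is dinitrogen, made of N7 and N5 alone, with N7-N5 drawn as a triple bond. Electronic energies in the gas phase are used throughout; one set of geometries, optimised at B3LYP-D3(BJ)/def2-SVP, serves both levels; by reaction energy is meant the difference between the separate, relaxed molecules of the two sides. For this step the calculation gives a reaction energy of 4.4 kcal/mol at B3LYP-D3(BJ)/def2-SVP and of -1.5 kcal/mol at ωB97M-V/def2-TZVP; that is a shift of -5.9 kcal/mol; so the reaction energy changes sign with the level. Among the 107 steps counted for this class, the median shift is -6.2 kcal/mol and eight of ten fall between -6.8 kcal/mol and -5.3 kcal/mol; this step, one of those counted, lies inside that span. For a further step in this class, its reaction energy at B3LYP-D3(BJ)/def2-SVP less 6.2 kcal/mol stands for the one at ωB97M-V/def2-TZVP; the margin is 0.9 kcal/mol, as far as that span reaches from the median; such a margin covers the move from one level to the other and says nothing of the error left at the second. On this step: 4.4 kcal/mol less 6.2 kcal/mol gives -1.8 kcal/mol, against -1.5 kcal/mol at ωB97M-V/def2-TZVP, 0.3 kcal/mol away, inside the margin.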